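Good morning, everyone; today's case is one saddle point and the several numbers that can be quoted for its barrier, and you begin with the groups around the reacting atoms in `CC(C)(C)O/[C:7](=[CH:3]/[CH-:1][N+:4]#[C:9]C)[CH3:10]>>CC(C)(C)O[C:7](/[CH:3]=[CH:1]\[N:4]=[CH:9]\C)=[CH2:10]`. What do you see on the left? C10 belongs to a methyl group on C7, and C7 also carries the oxygen of a tert-butoxy group. C7 is double-bonded to C3, and C3 is joined to C1, which bears the formal negative charge. C1 is bonded to N4, which bears the formal positive charge. C9, the nitrile carbon next to N4, carries a second methyl group.

As drawn, from left to right, this step is a [1,6] shift of hydrogen from a methyl group, cis to the dipole on the far carbon of the vinyl group, to the nitrile carbon of a C-vinyl nitrile ylide, giving a 2-azatriene.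

Which bonds must change? The bond H10-C10 breaks and the new bond H10-C9 forms. In the drawn product, C10-C7 rises to a double bond, C3-C1 rises to a double bond, C7-C3 drops to a single bond, and N4-C9 drops from a triple to a double bond.

That leaves two questions for you. How high is the saddle point of this shift, and what happens to that figure when the level of theory changes while the structures stay as they are?

Fix the convention now: unless the sentence names something else, read every energy as electronic energy at ωB97M-V/def2-TZVP on geometries from B3LYP-D3(BJ)/def2-SVP in the gas phase and every barrier as measured from the minimum at the reactant end of the path. The saddle point of this shift stands at a barrier of 12.2 kcal/mol above the minimum at the reactant end of the path, in electronic energy at ωB97M-V/def2-TZVP//B3LYP-D3(BJ)/def2-SVP in the gas phase.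

What do the other levels give for the same structures? Keeping the structures of the saddle point and of the minima on both sides as B3LYP-D3(BJ)/def2-SVP gave them, the barrier in electronic energy above the minimum at the reactant end of the path in the gas phase is 9.3 kcal/mol at B3LYP-D3(BJ)/def2-SVP, 9.2 kcal/mol at B3LYP-D3(BJ)/6-31G(d), 11.6 kcal/mol at ωB97X-D/def2-TZVP and 12.2 kcal/mol at ωB97M-V/def2-TZVP.

Now set two of these against the level of the geometries, one at a time. What happens with the smaller basis set? Set against B3LYP-D3(BJ)/def2-SVP, B3LYP-D3(BJ)/6-31G(d)//B3LYP-D3(BJ)/def2-SVP moves the barrier, counted from the minimum at the reactant end of the path, by 0.1 kcal/mol: the two values count as about the same; both barriers are in electronic energy in the gas phase. And with the other functional? Set against B3LYP-D3(BJ)/def2-SVP, ωB97X-D/def2-TZVP//B3LYP-D3(BJ)/def2-SVP raises the barrier, counted from the minimum at the reactant end of the path, by 2.3 kcal/mol; both barriers are in electronic energy in the gas phase.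

Where does the step lead? The step has a -25.4 kcal/mol reaction energy between the minima at the two ends of the path, in electronic energy at ωB97M-V/def2-TZVP//B3LYP-D3(BJ)/def2-SVP in the gas phase. The calculation also finds a -19.7 kcal/mol reaction energy between the minima at the two ends of the path, in electronic energy at B3LYP-D3(BJ)/def2-SVP in the gas phase.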